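Look with me at the reactant, `CO[C:7]([O:1][C@@H:5](C(C)(C)C)[CH:3]=[CH2:4])=[CH2:9]`, and read off what sits where. O1 links two carbon atoms, C7 and C5. C7 carries a methoxy group and a double bond to the methylene end C9. C5 carries a tert-butyl group and the vinyl unit, in which C3 is doubly bonded to the methylene end C4. So you can trace a chain of six atoms through the molecule: C9, C7, O1, C5, C3, C4.

What has to change to reach the product, `CO[C:7](=[O:1])[CH2:9][CH2:4]/[CH:3]=[CH:5]/C(C)(C)C`? Compare the two drawings bond by bond. C9-C4 forms, joining the two methylene ends. O1-C5 breaks. C7-O1 rises to a double bond, which turns the methoxy-bearing carbon into the carbon of a methyl ester. C5-C3 rises to a double bond, now next to the tert-butyl group. C9-C7 drops to a single bond, and C3-C4 drops to a single bond as well. One bond forms, one breaks, and four change their order, all in the same step.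

What shape does the saddle point take? In the optimised structure the reacting atoms form a ring of six atoms, in a chair. That saddle point and the minima on both sides of it were optimised at B3LYP-D3(BJ)/def2-SVP in the gas phase; every other level you meet below is a single point on those geometries.

Now the questions that stay open. How high is the barrier? And how does the number differ when you name another level? Before any energy, settle the convention: what follows is electronic energy at B3LYP-D3(BJ)/def2-SVP in the gas phase wherever nothing else is named, with each barrier counted from the reactant at its lowest located minimum.

Take the shifts in turn, starting with the level whose name is closest to the geometry's own. For this saddle point, going from B3LYP-D3(BJ)/def2-SVP to B3LYP/def2-SVP//B3LYP-D3(BJ)/def2-SVP, in electronic energy in the gas phase, raises the barrier, counted from the reactant at its lowest located minimum, by 2.2 kcal/mol. Next in line comes a different name with the same basis set: going from B3LYP-D3(BJ)/def2-SVP to PBE0-D3(BJ)/def2-SVP//B3LYP-D3(BJ)/def2-SVP, in electronic energy in the gas phase, raises the barrier, counted from the reactant at its lowest located minimum, by 2.7 kcal/mol. What about the last level, where both parts of the name are new? Here going from B3LYP-D3(BJ)/def2-SVP to ωB97X-D/def2-TZVP//B3LYP-D3(BJ)/def2-SVP, in electronic energy in the gas phase, raises the barrier, counted from the reactant at its lowest located minimum, by 4.9 kcal/mol.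

With the shifts in hand, you can set the barriers themselves side by side, in the same order of levels: the barrier in electronic energy above the reactant at its lowest located minimum in the gas phase, always with the saddle point and the minima on both sides as optimised at B3LYP-D3(BJ)/def2-SVP, comes to 18.2 kcal/mol at B3LYP-D3(BJ)/def2-SVP, 20.4 kcal/mol at B3LYP/def2-SVP, 20.9 kcal/mol at PBE0-D3(BJ)/def2-SVP and 23.2 kcal/mol at ωB97X-D/def2-TZVP.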